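One bond to make and one to break: in `c1c(cccc1)[C@H]1C[C@@]2(C[C@@H]([C@H]1[C@H](c1ccccc1)C2)O)[N:4]1CCCC1.[CH2:9](C=C)[Br:3]>>c1ccc([C@@H]2C[C@@]3([N+:4]4(CCCC4)[CH2:9]C=C)C[C@H](O)[C@@H]2[C@@H](c2ccccc2)C3)cc1.[Br-:3]`, N4-C9 forms and C9-Br3 breaks. What happens here is a displacement of halide from an alkyl halide by a tertiary amine. In the substrate, N4 belongs to a pyrrolidine ring and is bonded to a bridgehead carbon of a bicyclic skeleton, which also carries a hydroxyl group and two phenyl groups. In the allyl bromide, C9 is the methylene carbon joined to Br3 and to the vinyl group. In the product, N4 bears four carbons and a formal positive charge, and Br3 stands apart as bromide with a negative charge. Two neutral molecules thus face a cation and an anion.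

How high is the barrier between these two sides? Does one number serve, or does it depend on the kind of energy and on the place from which the count begins?

Gas-phase electronic energy is meant, counted from the isolated molecules, save where noted. Behind the structures and energies stands a neural network potential, OrbMol v2. In the calculation the step carries a 21.7 kcal/mol barrier, in electronic energy, above the isolated molecules. The path was followed from a single starting conformer.

The kind of energy comes next. In the treatment of low modes after Grimme, each vibration's entropy lies between that of a harmonic oscillator and that of a free rotor, the softer the vibration the closer to the rotor, while zero-point energy and enthalpy stay harmonic. Free energy (Grimme's treatment of low modes, at 298 K and 1 atm) in place of electronic energy lifts the barrier from the isolated molecules by 16.1 kcal/mol. The same saddle point then shows a 37.8 kcal/mol barrier, in free energy, above the separated molecules.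

From where, then, is the count taken? Two zeros are available for these two partners. The electronic barrier is 7.0 kcal/mol higher from the complex of the two partners than from the separated molecules. The second zero gives a 28.7 kcal/mol barrier, in electronic energy, above the complex of both partners. Free energy on that same zero gives a 31.6 kcal/mol barrier, in free energy, above the complex of the two partners. The potential was fitted to ωB97M-V with def2-TZVPD.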